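`C[c:3]1oc(=O)[cH:9][cH:7][cH:2]1.CO[C:6]#[CH:4]>>CO[C:6]1=[CH:4][C@:3]2(C)OC(=O)[C@H:9]1[CH:7]=[CH:2]2`

`O=c1o[c:3](C(F)(F)F)[cH:2][cH:7][cH:9]1.CO[C:6]#[CH:4]>>CO[C:6]1=[CH:4][C@@:3]2(C(F)(F)F)OC(=O)[C@@H:9]1[CH:7]=[CH:2]2`

One class holds both reactions shown: taken from left to right as drawn, either one is a Diels-Alder reaction of a 2-pyrone with an alkyne.

The methyl member and the trifluoromethyl member differ in one group: the substituent on C3 is a methyl group in the methyl member and a trifluoromethyl group in the trifluoromethyl member. On the left-hand side of each reaction stand two molecules. One is the pyrone, a six-membered unsaturated lactone ring in which C3 is bonded to the ring oxygen and to C2. The other is the alkyne, with a methoxy group on C6 and a hydrogen on C4. On the right-hand side of each reaction stands one molecule, a bicyclic adduct. Two new bonds, C9-C6 and C3-C4, join the two molecules of the left-hand side. Of the bonds drawn, none breaks. C6-C4, a triple bond on the left-hand side, is a double bond on the right-hand side. C7-C2 rises to a double bond, while C9-C7 and C2-C3 drop to single bonds. The adduct holds a six-membered carbon ring, and the lactone unit of the pyrone spans that ring as a bridge. The changed group stands directly on C3, an atom whose bonds change, on both sides. On the left-hand side C3 is a ring carbon of the pyrone; on the right-hand side C3 is a bridgehead, bonded to the group, the ring oxygen, C2 and C4.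

Either member's reaction energy is a difference between the separate, relaxed molecules of the two sides: right-hand side less left-hand side; two reaction energies within 1.0 kcal/mol of each other are too close to call; otherwise the more negative one is named as the lower; the same structures, those optimised at B3LYP-D3(BJ)/def2-SVP, are used at both levels; the four reaction energies are electronic energies, computed for the gas phase.

At B3LYP/def2-SVP the reaction energy of the methyl member is -37.0 kcal/mol and that of the trifluoromethyl member -41.4 kcal/mol; the difference comes to 4.4 kcal/mol, and the lower value belongs to the trifluoromethyl member.

For the reaction energy at B3LYP-D3(BJ)/def2-SVP the calculation returns -45.2 kcal/mol for the methyl member and -49.8 kcal/mol for the trifluoromethyl member: the trifluoromethyl member is lower in reaction energy by 4.6 kcal/mol.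

The difference, the trifluoromethyl member's reaction energy less the methyl member's, is what a formal exchange would cost or give: the trifluoromethyl member's reaction forwards together with the methyl member's backwards.

As the level changes, the methyl member's reaction energy shifts by -8.2 kcal/mol, the trifluoromethyl member's by -8.4 kcal/mol; the difference between the two changes by 0.2 kcal/mol, from -4.4 kcal/mol to -4.6 kcal/mol.

For this class the count runs over 550 pairs, which draw on 320 reactions: the median shift of a reaction energy is 8.9 kcal/mol in size, the median change of a difference 1.2 kcal/mol; eight in ten differences change by 2.3 kcal/mol or less; ranking is possible at B3LYP/def2-SVP for 433 pairs: at B3LYP-D3(BJ)/def2-SVP the ranking comes out the same in 377, opposite in 4, too close to call in 52; this pair is one of the pairs counted for the class.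

In the case of one more pair from this class, take the difference at B3LYP-D3(BJ)/def2-SVP to be its value at B3LYP/def2-SVP: within 2.3 kcal/mol of that value eight times out of ten; the lower member stays the lower in 377 of 433 pairs that can be ranked; single reaction energies are shifted at least twice as much, 8.9 kcal/mol against 1.2 kcal/mol in the median; the 2.3 kcal/mol reflects how the differences scatter, not how accurate either level is.

Held against that rule, this pair's difference changes by 0.2 kcal/mol, within the rule's 2.3 kcal/mol; and the trifluoromethyl member keeps the lower reaction energy from B3LYP/def2-SVP to B3LYP-D3(BJ)/def2-SVP.

How often such an estimate holds was counted on some computed cases of the class; for further cases it may hold less often.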